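`COC(=O)[C:7]1=[C:5](OC(C)=O)[C@H:3]2O[C@@H:2]1[CH:1]=[CH:8]2`

A: The ester group sits on C7 through its carbonyl carbon, the acetoxy group sits on C5 through its oxygen, and these two carbons share a ring double bond: `COC(=O)[C:7]1=[C:5](OC(C)=O)[C@H:3]2O[C@@H:2]1[CH:1]=[CH:8]2>>COC(=O)[c:7]1[c:5](OC(C)=O)[cH:3]o[cH:2]1.[CH:8]#[CH:1]`.

B: What are the neighbours of that double bond?

A: C7 is bonded to the bridgehead C2, and C5 is bonded to the bridgehead C3. Each bridgehead carries one hydrogen, and a single oxygen links the two. The remaining link between C2 and C3 is the pair C1 and C8, joined by a double bond, with one hydrogen on each and no other group.

B: Which rings does that make in the reactant?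

A: The carbons C1, C8, C3, C5, C7 and C2 form a six-membered ring, and the oxygen spans it. That gives two five-membered rings, each containing the oxygen and both bridgeheads.

B: Which bonds must go to reach the products?

A: Two bonds break, C3-C8 and C2-C1. The pair C1 and C8 leaves as acetylene, `[CH:8]#[CH:1]`, and C1-C8 rises to a triple bond.

B: What remains of the bicycle?

A: The five-membered ring with the oxygen remains, now the furan `COC(=O)[c:7]1[cH:2]o[cH:3][c:5]1OC(C)=O`. C3-C5 rises to a double bond, C7-C2 rises to a double bond, and C5-C7 drops to a single bond. The ester and acetoxy groups stay on C7 and C5, and both carbon-oxygen bonds of the ring survive intact.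

B: Does any new bond form between atoms that were apart?

A: None does: one molecule simply becomes two, and the remaining changes are changes of order.

B: How high does the calculation place this step?

A: Energies are electronic, at B3LYP-D3(BJ)/def2-SVP; the barrier is counted from the minimum at the reactant end of the path; each number in a solvent rests on single points at the gas-phase geometries and is set against the gas phase; 0.5 kcal/mol or less counts as about the same. In the calculation, the departure of the pair C1 and C8 has a barrier of 38.5 kcal/mol in the gas phase.

B: For acetonitrile, the conductor-like model raises the barrier by 0.6 kcal/mol; SMD raises it by 1.8 kcal/mol.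

A: For toluene, the conductor-like model raises the barrier by 0.3 kcal/mol; SMD raises it by 1.8 kcal/mol: the first counts as about the same as in the gas phase.

B: Acetonitrile and toluene leave the barrier about where the other does, 0.3 kcal/mol apart, both in the conductor-like model.

A: Charges are IAO charges. The labelled atoms are C1 and C8 of the departing pair and C2, C3, C5 and C7 of the ring carbons, where C3-C8 and C2-C1 break, C3-C5 and C7-C2 rise to double bonds, C5-C7 drops to a single bond and C1-C8 rises to a triple bond.

B: At the transition state the labelled atoms bear about as much charge, signs aside, as at the reactant end of the path. In every 100 steps computed alike whose labelled atoms bear about as much charge, signs aside, at the transition state, acetonitrile in the conductor-like model lowers the barrier in 46, raises it in 18 and leaves it about the same in 36: this step belongs to the 18 with the higher barrier; in SMD acetonitrile raises this step's barrier.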